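The only difference between the two reactions lies in one group on the alkyne. Both start from the same nitrone, `C=[N+]([O-])CC`. In the methoxymethyl member it meets `[CH:4]#[C:7]CCOC`, and in the methoxycarbonyloxy member it meets `[CH:4]#[C:7]COC(=O)OC`. Each alkyne is terminal: its unsubstituted end is C4, its inner carbon C7 carries a methylene carbon, and the varied group hangs from that methylene. One carbon thus stands between the group and C7. The group's own atoms are neither reacting atoms nor neighbours of one.

The reaction as drawn for the methoxymethyl member is `CC[N+:2](=[CH2:1])[O-:9].COCC[C:7]#[CH:4]>>CC[N:2]1[CH2:1][CH:4]=[C:7](CCOC)[O:9]1`. C1-C4 and O9-C7 form, and the ring closes with five atoms: N2, C1, C4, C7 and O9. The methoxycarbonyloxy member makes the same two bonds, with its own side chain on C7.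

Two questions are open. How high does the barrier stand in each member, with the change this remote from the reacting atoms? And what, if anything, differs at the transition state?

Unless the sentence names something else, read every energy as electronic energy at ωB97M-V/def2-TZVP on geometries from B3LYP-D3(BJ)/def2-SVP in the gas phase and every barrier as measured from the separated molecules. The calculation finds that going from the methoxymethyl member to the methoxycarbonyloxy member lowers the barrier in electronic energy above the separated molecules at ωB97M-V/def2-TZVP//B3LYP-D3(BJ)/def2-SVP in the gas phase by 4.4 kcal/mol, from 14.0 kcal/mol to 9.6 kcal/mol.

Now the transition states themselves. By bond order is meant the Wiberg bond order in the IAO basis, by charge the IAO charge, at B3LYP-D3(BJ)/def2-SVP. At each saddle point the reacting atoms form a ring of five atoms. In the optimised structures, the transition state is early in both members. Set side by side, the two members are about the same in the mean share of their change in bond order that the two forming bonds have made, the charge on C1, the charge on C7 and the synchronicity, all at the transition state.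

The varied group hangs on the C7 side of the alkyne. The bond to ask about at this point is O9-C7, and the atom to look at is its oxygen. What charge does O9 carry in each member? Here the calculation has the charge on O9 at the transition state of the methoxycarbonyloxy member, -0.44 e, is more positive than that at the transition state of the methoxymethyl member, -0.47 e.

The other forming bond, C1-C4, runs to the unsubstituted end of the alkyne. At that end the methoxymethyl member shows -0.28 e on C4 at the transition state of the methoxymethyl member, and the methoxycarbonyloxy member shows -0.26 e on C4 at the transition state of the methoxycarbonyloxy member.

Where does the step end? Each member arrives at its five-membered ring, and in the calculation the reaction energy in electronic energy between the separate, relaxed molecules of the two sides at ωB97M-V/def2-TZVP//B3LYP-D3(BJ)/def2-SVP in the gas phase for the methoxycarbonyloxy member, -52.7 kcal/mol, is lower than that for the methoxymethyl member, -50.9 kcal/mol.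

How far does the difference in barrier between the members depend on the method? On that question the calculation adds that the barrier in electronic energy above the separated molecules at B3LYP-D3(BJ)/def2-SVP in the gas phase for the methoxymethyl member, 8.9 kcal/mol, is higher than that for the methoxycarbonyloxy member, 4.0 kcal/mol.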